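`COC[C@@H]1C[C@:6]2(C)[N:3]=[N:7][C@H:5]1[N:1]=[N:2]2`

A: Two bonds have to break, C6-N2 and N1-C5, and no new bond forms between separate atoms. The rest is a change of bond order. C6-N3 rises to a double bond, C5-N7 rises to a double bond, and N7-N3 drops to a single bond. N2-N1, drawn double in the reactant, leaves as the triple bond of dinitrogen.

B: Show me the whole change.

A: Written out, the reaction is `COC[C@@H]1C[C@:6]2(C)[N:3]=[N:7][C@H:5]1[N:1]=[N:2]2>>COC[C@@H]1C[C:6](C)=[N:3][N:7]=[CH:5]1.[N:1]#[N:2]`.

B: What does the reactant look like?

A: `COC[C@@H]1C[C@]2(C)N=N[C@H]1N=N2` is a bicycle: two bridgehead carbons joined by three bridges of two atoms each, two of them nitrogen pairs and one a pair of carbons.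

B: Which carbon carries what?

A: C6 carries a methyl group and C5 a hydrogen. The carbon bridge has a methylene bonded to C6 and, bonded to C5, a carbon bearing the methoxymethyl group.

B: And what remains once one nitrogen pair has gone?

A: That is `COC[C@H]1C=NN=C(C)C1`, a six-membered ring, with `N#N` as the second product.

B: Then my questions. How high is the saddle point above the reactant? Is that one number, or does it move with the method? And does a continuum solvent change it?

A: One saddle point can carry several numbers, all correct. Fix the convention: what follows is electronic energy at ωB97M-V/def2-TZVP on geometries from B3LYP-D3(BJ)/def2-SVP in the gas phase wherever nothing else is named, with each barrier counted from the reactant at its lowest located minimum.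

B: Then the height.

A: The calculation finds a barrier of 14.0 kcal/mol in electronic energy above the reactant at its lowest located minimum at ωB97M-V/def2-TZVP//B3LYP-D3(BJ)/def2-SVP in the gas phase.

B: What do other levels give on the same structures?

A: Keeping the structures of the saddle point and of the minima on both sides as B3LYP-D3(BJ)/def2-SVP gave them, the barrier in electronic energy above the reactant at its lowest located minimum in the gas phase is 10.8 kcal/mol at B3LYP-D3(BJ)/def2-SVP, 9.6 kcal/mol at B3LYP-D3(BJ)/def2-TZVP, 13.6 kcal/mol at PBE0-D3(BJ)/def2-TZVP, 14.2 kcal/mol at ωB97X-D/6-311+G(d,p) and 14.0 kcal/mol at ωB97M-V/def2-TZVP.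

B: Take the level of the geometries as the reference. What does each of the others do to the barrier?

A: Set against B3LYP-D3(BJ)/def2-SVP, B3LYP-D3(BJ)/def2-TZVP//B3LYP-D3(BJ)/def2-SVP lowers the barrier, counted from the reactant at its lowest located minimum, by 1.2 kcal/mol, both in electronic energy in the gas phase.

B: The next one?

A: Set against B3LYP-D3(BJ)/def2-SVP, PBE0-D3(BJ)/def2-TZVP//B3LYP-D3(BJ)/def2-SVP raises the barrier, counted from the reactant at its lowest located minimum, by 2.7 kcal/mol, both in electronic energy in the gas phase.

B: And the third?

A: Set against B3LYP-D3(BJ)/def2-SVP, ωB97X-D/6-311+G(d,p)//B3LYP-D3(BJ)/def2-SVP raises the barrier, counted from the reactant at its lowest located minimum, by 3.3 kcal/mol, both in electronic energy in the gas phase.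

B: Last, the medium. What does a continuum solvent do to the barrier?

A: Going from the gas phase to a conductor-like polarizable continuum model of acetonitrile at B3LYP-D3(BJ)/def2-SVP, in electronic energy, moves the barrier, counted from the reactant at its lowest located minimum, by 0.3 kcal/mol, which counts as about the same.

B: And the other model of that solvent?

A: Going from the gas phase to the SMD (solvation model based on density) continuum model of acetonitrile at B3LYP-D3(BJ)/def2-SVP, in electronic energy, moves the barrier, counted from the reactant at its lowest located minimum, by 0.2 kcal/mol, which counts as about the same.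

B: Now the second solvent.

A: Going from the gas phase to a conductor-like polarizable continuum model of toluene at B3LYP-D3(BJ)/def2-SVP, in electronic energy, moves the barrier, counted from the reactant at its lowest located minimum, by 0.1 kcal/mol, which counts as about the same.

B: And its other model?

A: Going from the gas phase to the SMD (solvation model based on density) continuum model of toluene at B3LYP-D3(BJ)/def2-SVP, in electronic energy, moves the barrier, counted from the reactant at its lowest located minimum, by 0.3 kcal/mol, which counts as about the same.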